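At the reactant end of the path stand the two partners of the step, and every bond is still as drawn on the left of the reaction: `[N-:6]=[N+:8]=[O:3].CC(C)[C:5]1=[CH:2]CCC1>>CC(C)[C@:5]12CCC[C@H:2]1[N:6]=[N:8][O:3]2`. The step drawn here, read from left to right, is a 1,3-dipolar cycloaddition of nitrous oxide to an alkene.

The partner `[N-:6]=[N+:8]=[O:3]` is a chain of three atoms. The terminal nitrogen N6 carries the formal negative charge, the central nitrogen N8 carries the formal positive charge, and O3 stands at the other end of the chain. N8 is joined by a double bond to each of its two neighbours. The partner `CC(C)[C:5]1=[CH:2]CCC1` is a ring of five carbon atoms with one double bond, C5-C2. C5 carries the isopropyl group and no hydrogen, C2 carries one hydrogen, and the other three ring atoms are methylene carbons.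

The drawn product `CC(C)[C@:5]12CCC[C@H:2]1[N:6]=[N:8][O:3]2` holds the same atoms in two rings that share C5-C2. One is the carbon ring of five atoms from the alkene. The other is a new ring of five atoms, made up of C5, C2, N6, N8 and O3. Two bonds form, O3-C5 and N6-C2, so O3 ends up on the carbon with the isopropyl group and N6 on the carbon with the hydrogen. On the drawing, C5-C2 drops to a single bond, and O3-N8 drops to a single bond. N6 and N8 carry no formal charge on the right-hand side, and C5 and C2 are both drawn with a defined configuration.

Energies and bond orders come next. Unless something else is named, barriers are counted from the complex of the two partners and given in electronic energy, in the gas phase, at B3LYP-D3(BJ)/def2-SVP. Bond orders are Wiberg bond orders in the IAO basis. The two pairs of atoms to watch are O3 with C5 and N6 with C2. At 25% of the stretch of the path in which the bonds change, the electronic energy at B3LYP-D3(BJ)/def2-SVP in the gas phase is 22.4 kcal/mol above the complex of the two partners, with O3-C5 at 2.33 Å (bond order 0.15), N6-C2 at 2.19 Å (0.23).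

Where does the transition state lie? The transition state lies at 40% of the stretch of the path in which the bonds change. How high is the barrier at that point? The calculation gives a barrier of 24.5 kcal/mol in electronic energy above the complex of the two partners at B3LYP-D3(BJ)/def2-SVP in the gas phase, beside a barrier of 28.7 kcal/mol in electronic energy above the complex of the two partners at ωB97M-V/def2-TZVP//B3LYP-D3(BJ)/def2-SVP in the gas phase. How far have the forming bonds O3-C5 and N6-C2 come there? The two forming bonds have made 36% of their change in bond order at the transition state, on average: by that measure (under 40% early, over 60% late) it is early; where it lies on the way, in per cent of the stretch, is another measure. Along the path the bonds change in one stage.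

The atoms to look at once more are O3, C5, N6 and C2. At 75% of the stretch of the path in which the bonds change, the electronic energy at B3LYP-D3(BJ)/def2-SVP in the gas phase is 11.1 kcal/mol above the complex of the two partners, with O3-C5 at 1.88 Å (bond order 0.60), N6-C2 at 1.64 Å (0.84). At 75% of that stretch the path is not yet at its end: the energy there lies 19.5 kcal/mol above the minimum at the product end of the path. For the step as drawn, the calculation finds a reaction energy that comes to -8.4 kcal/mol in electronic energy between the minima at the two ends of the path at B3LYP-D3(BJ)/def2-SVP in the gas phase.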